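`C[C@@H:5]1[C:7](=O)[CH2:6][CH2:8]1`

The starting molecule is a cyclobutanone, a ketone in a ring of four carbons: C5 carries a methyl group and one hydrogen and stands right next to the carbonyl carbon C7, while C6 and C8 are methylene groups, in `C[C@@H:5]1[C:7](=O)[CH2:6][CH2:8]1>>C[CH:5]=[C:7]=O.[CH2:6]=[CH2:8]`. Sorted by what happens to the bonds, this step stands with steps that start from one molecule, from two public data sets, recomputed at one level, in which likewise two carbon-carbon bonds break and two carbon-carbon single bonds become double bonds. For the class it counts which bonds change and which of them share an atom, nothing else in the molecule; no member has more than 10 non-hydrogen atoms. Going round the ring as drawn, C5 is bonded to C7, C7 to C6, C6 to C8 and C8 back to C5, so all four ring carbons are reacting atoms. C7 carries the ketone oxygen and no hydrogen. C5 is a stereocentre, the one ring carbon with a carbon branch. The two bonds that break lie opposite each other in the ring: C5-C8 breaks and C6-C7 breaks, and these two share no atom. C5-C7 rises to a double bond, and C8-C6 rises to a double bond. One ring molecule becomes two open molecules. One product is methylketene, `C[CH:5]=[C:7]=O`, in which C5 now bears the methyl group, its hydrogen and the new double bond to C7, and C7 bears double bonds to C5 and to oxygen. The other is ethene, `[CH2:6]=[CH2:8]`, whose carbons C6 and C8 are joined by the new double bond and bear two hydrogens each. In this class one molecule passes through the saddle point; its barriers here are measured from the minimum at the reactant end of the path, at B3LYP-D3(BJ)/def2-SVP, on that level's own geometries and harmonic frequencies, the gas ideal at 1 atm, 298.15 K. A Gibbs free energy of activation adds to the electronic barrier the changes in zero-point energy, thermal enthalpy and, times minus the temperature, entropy. This step's barrier: 51.0 kcal/mol in electronic energy, 48.2 kcal/mol in free energy; the correction is -2.8 kcal/mol. By itself the entropy term is -0.5 kcal/mol: on one molecule's way to the saddle point, translation and nearly all rotation stay as they were. Four in five of 63 counted steps of the class show a correction from -5.0 kcal/mol to -1.7 kcal/mol, median -3.3 kcal/mol; this step's correction lies inside that range. A margin of 1.7 kcal/mol around the electronic barrier less 3.3 kcal/mol took in at least four in five of these steps: keep it for a further step. Checked on this step itself: 47.7 kcal/mol from the rule, 48.2 kcal/mol from the calculation, a distance of 0.5 kcal/mol, inside the margin.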